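Student: If I see only the two drawn structures, how high a barrier and what kind of transition state would I come to for this hydrogen shift, and what does the calculation say?

The forecaster thought at once of a hydrogen walking across a ring that carries a diene. Let me lay out the structures, so that you can follow that thought. The reactant is `Fc1c(F)c(F)c([C:1]2=[CH:2][CH:5]=[CH:6]C[CH2:3]2)c(F)c1F` and the product is `Fc1c(F)c(F)c([C:1]2=[CH:3]C[CH2:6][CH:5]=[CH:2]2)c(F)c1F`. In the reactant the double bonds are drawn between C1 and C2 and between C5 and C6. C3 is the saturated ring carbon next to C1, and it carries H3. The pentafluorophenyl group stands on C1 on both sides of the arrow. In the step H3-C3 breaks and H3-C6 forms. C3-C1 rises to a double bond and C2-C5 rises to a double bond. C1-C2 drops to a single bond and C5-C6 drops to a single bond. In the product C6 is the saturated carbon that bears the former H3.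

Now the reasoning from the structures alone. The forecaster reasoned that the aryl group is conjugated with the diene to a like degree on both sides, so that the two sides should lie close in energy. From that it inferred that the transition state would be central, with the hydrogen almost equally distant from C3 and C6. Both partial bonds were expected to be stretched beyond a normal bond between carbon and hydrogen. The breaking bond was expected to be the slightly longer of the two, since the forecaster thought that the side bearing the aryl group lets go of its hydrogen a little more readily. For the barrier the forecaster argued that a bond between carbon and hydrogen must be broken to a good part at the top, so that the climb should be a high one. It thought that the aryl group does not touch the migrating hydrogen directly, and that it should shift the barrier only slightly.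

We turn to the optimised structures, beginning with geometry. Before the hydrogen moves, the path starts with H3-C3 at 1.11 Å at the reactant end of the path. At the saddle point the optimised geometry has H3-C3 at 1.52 Å at the transition state. On this bond, the forecast of 1.47 Å for H3-C3 came out 0.05 Å too short, which counts as a hit. The other contact of the hydrogen appears as H3-C6 at 1.51 Å. The forecast of 1.45 Å for H3-C6 came out 0.06 Å too short, which counts as a hit. The motion across the top is marked by a single imaginary frequency of 1546i cm-1.

How far have the two bonds to hydrogen come at that point? A word on the measures: the bond orders are of Wiberg's kind, in the IAO basis and the charges are IAO charges. The analysis assigns a bond order of 0.43 for H3-C3 at the transition state and a bond order of 0.44 for H3-C6. Counted as progress, on average the two forming and breaking bonds stand at 50% of their change in bond order. As for the place of the saddle point on the path, the blind forecast that the transition state would be central holds: the transition state is central.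

The energy remains. The convention is this: unless something else is named, an energy here is an electronic energy at B3LYP-D3(BJ)/def2-SVP in the gas phase, and a barrier is counted from the reactant at its lowest located minimum. The climb from `Fc1c(F)c(F)c(C2=CC=CCC2)c(F)c1F` comes out as a barrier of 44.3 kcal/mol in electronic energy above the reactant at its lowest located minimum at B3LYP-D3(BJ)/def2-SVP in the gas phase. Against that number, the blind forecast of 38.0 kcal/mol for the barrier in electronic energy above the reactant at its lowest located minimum at B3LYP-D3(BJ)/def2-SVP in the gas phase came out 6.3 kcal/mol too low.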